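`C/[N+:1]([CH2-:7])=[CH:3]/C#N.COC[CH:2]=[CH2:8]`

A cyano group sits on C3 of the ylide `C/[N+:1]([CH2-:7])=[CH:3]/C#N`, and a methyl group sits on its middle atom, N1. A methoxymethyl group sits on C2 of the alkene `COC[CH:2]=[CH2:8]`, and C8 at the end of that alkene carries two hydrogens. The step as drawn is `C/[N+:1]([CH2-:7])=[CH:3]/C#N.COC[CH:2]=[CH2:8]>>COC[C@H:2]1[CH2:7][N:1](C)[C@@H:3](C#N)[CH2:8]1`. The step drawn here, read from left to right, is a 1,3-dipolar cycloaddition of an azomethine ylide to an alkene. In the ylide, the reacting atoms are C7, a methylene end with a formal negative charge, and C3, which also carries one hydrogen; N1 between them has a formal positive charge. The alkene is neutral, with its double bond at C2-C8. The product `COC[C@@H:2]1[CH2:8][C@H:3](C#N)[N:1](C)[CH2:7]1` is a neutral, saturated five-membered ring containing one nitrogen. On the product side there are two new bonds: C3-C8 forms and C7-C2 forms. C2-C8 drops to a single bond. The double bond of the ylide between nitrogen and the cyano-bearing carbon is a single bond in the product. In the product, C3 carries the cyano group, one hydrogen, N1 and C8. C2 carries the methoxymethyl group, one hydrogen, C7 and C8. Each of these two carbons is drawn with a defined configuration. All energies are electronic energies in the gas phase; reaction energies are differences between the separate, relaxed molecules of the two sides; the geometries come from B3LYP-D3(BJ)/def2-SVP and stay the same at both levels. At B3LYP-D3(BJ)/def2-SVP this step's reaction energy is -60.0 kcal/mol; at B3LYP-D3(BJ)/def2-TZVP it is -53.3 kcal/mol: a shift of +6.7 kcal/mol. Over 449 counted steps of this class, shifts run from +5.9 kcal/mol to +8.0 kcal/mol in eight cases of ten, with a median of +6.7 kcal/mol; this step, one of those counted, lies inside that span. For a further step of this class, add 6.7 kcal/mol to its reaction energy at B3LYP-D3(BJ)/def2-SVP to estimate the one at B3LYP-D3(BJ)/def2-TZVP, allowing 1.3 kcal/mol (how far the span above reaches from its median); it is the shift's spread that the margin measures: how near either level comes to the true value is another matter. On this step -60.0 kcal/mol plus 6.7 kcal/mol gives -53.3 kcal/mol, which is the value computed at B3LYP-D3(BJ)/def2-TZVP to the tenth. This step's reaction energy is better taken from ωB97M-V/def2-TZVP, which on the same geometries gives -66.4 kcal/mol.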